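Notes to self, so I can find my way back through this one. In the ring of `CN(C)[c:5]1nc[cH:1][n:2][n:4]1`, C5 carries the dimethylamino group and sits between N4 and the unlabelled ring nitrogen. C1 carries a hydrogen and is bonded to N2, and N2 and N4 are neighbours. In `COC(=O)C[C:7]#[CH:3]`, C7 carries the methylene group that leads to the ester group, and C3 is the terminal alkyne carbon with its hydrogen. The whole step as drawn: `CN(C)[c:5]1nc[cH:1][n:2][n:4]1.COC(=O)C[C:7]#[CH:3]>>COC(=O)C[c:7]1[cH:1]cn[c:5](N(C)C)[cH:3]1.[N:2]#[N:4]`. Two bonds form, C5-C3 and C1-C7, and two break, C5-N4 and N2-C1. In the product ring, C5 still holds the dimethylamino group and C7 still holds the methylene group with the ester.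

As drawn, from left to right, this step is a Diels-Alder reaction of a triazine or pyridazine with an alkyne in which dinitrogen leaves in the same kinetic step. From the saddle point the path followed at this level leads down to the aromatic ring and dinitrogen; at the bicyclic adduct's geometry, far below the saddle point, it crosses a nearly flat shelf, falling only a little, without stopping at a minimum: on this path cycloaddition and loss of dinitrogen are one step.

Now the questions I keep mixing up. Which number is "the barrier" of this one saddle point? How far does it move with the kind of energy, and how far with the point where the count starts?

Here the level is ωB97M-V/def2-TZVP//B3LYP-D3(BJ)/def2-SVP in the gas phase, energies are told in electronic energy and a barrier is measured from the separated molecules, save where something else is named. The calculation gives a barrier of 25.4 kcal/mol in electronic energy above the separated molecules at ωB97M-V/def2-TZVP//B3LYP-D3(BJ)/def2-SVP in the gas phase.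

Next, the kinds of energy, one at a time. Zero-point energy is the vibrational energy that a molecule keeps even at absolute zero. Adding that term brings a barrier of 26.2 kcal/mol in electronic energy with zero-point energy above the separated molecules at ωB97M-V/def2-TZVP//B3LYP-D3(BJ)/def2-SVP in the gas phase. Enthalpy comes next, with a barrier of 25.4 kcal/mol in enthalpy above the separated molecules at ωB97M-V/def2-TZVP//B3LYP-D3(BJ)/def2-SVP in the gas phase. Going over to free energy, the computed value is a barrier of 40.2 kcal/mol in free energy (harmonic, 1 atm) above the separated molecules at ωB97M-V/def2-TZVP//B3LYP-D3(BJ)/def2-SVP in the gas phase. Handling the low modes differently yields a barrier of 40.7 kcal/mol in free energy (low modes after Grimme, 1 atm) above the separated molecules at ωB97M-V/def2-TZVP//B3LYP-D3(BJ)/def2-SVP in the gas phase. Changing the standard state on the harmonic number yields a barrier of 38.3 kcal/mol in free energy (harmonic, 1 M) above the separated molecules at ωB97M-V/def2-TZVP//B3LYP-D3(BJ)/def2-SVP in the gas phase. The same change on the Grimme number comes to a barrier of 38.8 kcal/mol in free energy (low modes after Grimme, 1 M) above the separated molecules at ωB97M-V/def2-TZVP//B3LYP-D3(BJ)/def2-SVP in the gas phase.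

Then the starting point. Two partners can be counted from the separated molecules or from the complex that they form. Starting at the complex, the calculation has a barrier of 33.6 kcal/mol in electronic energy above the complex of the two partners at ωB97M-V/def2-TZVP//B3LYP-D3(BJ)/def2-SVP in the gas phase. In free energy, the same zero comes with a barrier of 36.0 kcal/mol in free energy (harmonic, 1 M) above the complex of the two partners at ωB97M-V/def2-TZVP//B3LYP-D3(BJ)/def2-SVP in the gas phase. How far apart do the two zeros lie at the level of the geometries? Counted from the complex of the two partners the barrier in electronic energy at B3LYP-D3(BJ)/def2-SVP in the gas phase is 11.2 kcal/mol higher than counted from the separated molecules. Keep basis-set superposition in mind: with a double-zeta basis, partners that sit close use each other's basis functions, so the complex and the saddle point both come out a few kcal/mol too low relative to the separated molecules.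

Where does the step lead? The step has a reaction energy of -86.3 kcal/mol in electronic energy between the minima at the two ends of the path at B3LYP-D3(BJ)/def2-SVP in the gas phase. The calculation finds a reaction energy of -91.8 kcal/mol in electronic energy between the minima at the two ends of the path at ωB97M-V/def2-TZVP//B3LYP-D3(BJ)/def2-SVP in the gas phase.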